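Eyes on the board, please. Which bonds form and which break in `C[C:1](C[CH:7]=O)=[C:3](N)N>>C[C@@:1]1([CH:3](N)N)C[C:7]1=O`? You are looking at the first reaction. Two bonds form and one breaks. C3-H7 forms, C1-C7 forms, and C7-H7 breaks. The bond C3-C1, drawn double on the left, drops to a single bond on the right.

Now read the starting molecule, `C[C:1](C[CH:7]=O)=[C:3](N)N`, atom by atom. It is an open chain. C1 carries a methyl group, a methylene group and the double bond to C3. C3 carries two amino groups. The methylene group leads on to C7, which is an aldehyde carbon: it holds a doubly bonded oxygen and the hydrogen H7. Count the bonds to hydrogen while you are there: three in the methyl group, two in the methylene group, one at C7 and four in the two amino groups, ten altogether.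

Now look at H7. It leaves C7 and ends on C3, and in the product `C[C@@:1]1([CH:3](N)N)C[C:7]1=O` C3 holds the former H7 beside its two amino groups. C7, freed of H7, is joined to C1, and a ring of three carbons closes: C1, the methylene carbon and C7. C7 keeps its oxygen, which now belongs to a ketone inside the three-membered ring. C1 is drawn as a stereocentre with four carbon neighbours: the methyl group, C3, the ring methylene and C7. What is new at the end? A three-membered carbon ring with a ketone in it, and a carbon that bears one hydrogen and two amino groups; the aldehyde and the carbon-carbon double bond are gone. At the saddle point C1, C3, H7 and C7 form a ring of four atoms.

Next on the board: `N[c:10]1o[nH:11][c:2](=[O:12])[cH:13]1>>N[C:10]1([CH:13]=[C:2]=[O:12])O[NH:11]1`, the second reaction. One bond forms and one breaks. N11-C10 forms and N11-C2 breaks. The starting molecule `N[c:10]1o[nH:11][c:2](=[O:12])[cH:13]1` is a ring of five atoms: C10, an oxygen, N11, C2 and C13. C10 carries an amino group outside the ring, N11 carries a hydrogen, C2 carries the oxygen O12 outside the ring, and C13 carries a hydrogen. Count the bonds to hydrogen here too: two in the amino group, one at N11 and one at C13, four altogether.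

N11 lets go of C2 and takes hold of C10, the atom on the other side of the ring oxygen. N11 stays bonded to its oxygen neighbour, and in `N[C:10]1([CH:13]=[C:2]=[O:12])O[NH:11]1` you find a ring of three atoms: C10, the oxygen and N11. The ring of five atoms is opened. C13, C2 and O12 now hang from C10 in a side chain. C10-C13 drops to a single bond, and C2-C13 rises to a double bond. C2 ends with two double bonds, one to C13 and one to O12, which is a ketene group. At the saddle point N11, C10, C13 and C2 form a ring, and O12 lies outside it.

Set the two drawings next to each other. Each product is an isomer of its starting molecule, each contains a three-membered ring that was absent at the start, and each keeps its amino groups untouched. The differences are many. One starting molecule is a chain, the other a ring. One new ring is all carbon, the other holds carbon, oxygen and nitrogen. One product has a ketone, the other a ketene. In one drawing a hydrogen changes its place, in the other every hydrogen remains on its atom. On the point of the wandering hydrogen, one or more of the bonds that form or break in the first reaction end at a hydrogen atom, in the second reaction none does; both start from one molecule and end as one.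

All barriers here stand at ωB97M-V/def2-TZVP on geometries from B3LYP-D3(BJ)/def2-SVP in the gas phase; each barrier is counted from the minimum at the reactant end of the path. A frequency calculation at B3LYP-D3(BJ)/def2-SVP gives the zero-point and thermal terms; the temperature is 298.15 K. From electronic energy to free energy, the first reaction's barrier in kcal/mol reads 66.8 (electronic energy), 63.9 (zero-point energy added), 63.3 (enthalpy), 65.8 (free energy, harmonic, 1 atm), 64.9 (free energy, low modes after Grimme, 1 M). For the second reaction, in kcal/mol: 66.8 in electronic energy, 63.9 with zero-point energy, 64.2 as an enthalpy, 63.6 as a free energy (harmonic, 1 atm), 63.6 as a free energy (low modes after Grimme, 1 M). From 1 atm to 1 M neither free-energy barrier moves: in each reaction one species becomes one saddle point. What is left of the last step once the standard state is set aside, -0.9 in the first reaction and 0.0 kcal/mol in the second, is the low modes' treatment after Grimme.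

For the aldehyde chain and the five-membered ring set side by side, the two barriers, within 1.0 kcal/mol of each other in electronic energy, lie 1.3 kcal/mol apart in free energy (low modes after Grimme, 1 M), the first reaction's the higher. H7 goes from the carbon C7 to the carbon C3, and the first reaction's zero-point step, -2.9 kcal/mol, lies between the first and the last tenth of the 830 reactions from one molecule, where a hydrogen goes from carbon to carbon: median -3.7, first and last tenth -5.2 and -2.7 kcal/mol. Where N11 swaps C2 for C10 and every hydrogen keeps its place, -2.9 kcal/mol is the second reaction's zero-point step; the 2,894 reactions from one molecule with no hydrogen among the atoms whose bonds form or break, whose changing bonds close a ring of four, have a median of -1.9, with the first tenth at -3.3 and the last at -0.8 kcal/mol: it lies between the two tenths. Put the hydrogen shift next to the ring contraction: zero-point energy shifts the first reaction's barrier by -2.9 and the second's by -2.9 kcal/mol: the two steps are about the same. You counted ten bonds to hydrogen in the chain and four in the ring, and C7-H7 breaks while C3-H7 forms; above 2,500 cm-1 the first reaction has ten modes in the reactant and nine at the saddle point, the second four and four; in both the first count equals the number of bonds to hydrogen atoms. Keeping H7 in view, of the two zero-point steps the modes above 2,500 cm-1 give -3.9 in the first reaction and -0.4 kcal/mol in the second, 3.5 kcal/mol apart, the lower in the first reaction; all other modes together give +1.0 in the first and -2.5 kcal/mol in the second. As for one reaction with a moving hydrogen and one with all hydrogens at rest, in 79 of 100 pairs of this kind the zero-point step is the lower where a hydrogen is among the atoms whose bonds form or break; in this pair the two steps are about the same.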